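In `C[Se:4]c1ccoc1.Clc1ccc([C:6](=[O:2])[O:1][OH:3])cc1>>C[Se@:4](c1ccoc1)=[O:3].Clc1ccc([C:6]([OH:2])=[O:1])cc1`, Se4-O3 and H3-O2 form, and O3-H3 and O3-O1 break. At C6, O1-C6 rises to a double bond and C6-O2 drops to a single bond. On the left of the arrow, O3 is bonded to O1 and carries H3; on the right, O3 stands on Se4 alone. H3 ends on O2, the oxygen drawn as the carbonyl oxygen of the peracid, so the two oxygens on C6 exchange their roles. Se4 carries a methyl group and a five-membered ring with one ring oxygen on both sides of the arrow, and the chlorine-bearing benzene ring stays as drawn. The step drawn here, read from left to right, is an oxidation of a selenide to the selenoxide by a peracid.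

One saddle point can carry several barrier numbers, all of them correct. How high does this saddle point stand above its starting complex? How far does that number move when the structures stay as they are and only the method behind the energy changes? And where does the path end?

The convention used throughout needs stating at this point: unless something else is named, an energy here is an electronic energy at ωB97M-V/def2-TZVP on geometries from B3LYP-D3(BJ)/def2-SVP in the gas phase, and a barrier is counted from the complex of the two partners. The calculation assigns the step a 16.9 kcal/mol barrier in electronic energy above the complex of the two partners at ωB97M-V/def2-TZVP//B3LYP-D3(BJ)/def2-SVP in the gas phase.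

That value belongs to one level. The comparison that comes next holds the structures fixed and changes only the evaluation of the energy. Keeping the structures of the saddle point and of the minima on both sides as B3LYP-D3(BJ)/def2-SVP gave them, the barrier in electronic energy above the complex of the two partners in the gas phase is 9.1 kcal/mol at B3LYP-D3(BJ)/def2-SVP, 11.9 kcal/mol at PBE0-D3(BJ)/def2-SVP, 10.6 kcal/mol at PBE0-D3(BJ)/def2-TZVP, 17.4 kcal/mol at ωB97X-D/def2-SVP and 16.9 kcal/mol at ωB97M-V/def2-TZVP. Each of these is a barrier of the same saddle point.

The differences can also be stated against the level that produced the geometries. For the first pairing, going from B3LYP-D3(BJ)/def2-SVP to PBE0-D3(BJ)/def2-SVP//B3LYP-D3(BJ)/def2-SVP, in electronic energy in the gas phase, raises the barrier, counted from the complex of the two partners, by 2.8 kcal/mol. For the second, going from B3LYP-D3(BJ)/def2-SVP to PBE0-D3(BJ)/def2-TZVP//B3LYP-D3(BJ)/def2-SVP, in electronic energy in the gas phase, raises the barrier, counted from the complex of the two partners, by 1.5 kcal/mol. For the third, going from B3LYP-D3(BJ)/def2-SVP to ωB97X-D/def2-SVP//B3LYP-D3(BJ)/def2-SVP, in electronic energy in the gas phase, raises the barrier, counted from the complex of the two partners, by 8.3 kcal/mol.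

What remains is the other end of the path, with O3 doubly bonded to Se4 and the former H3 on O2. The path ends with a -38.9 kcal/mol reaction energy in electronic energy between the minima at the two ends of the path at B3LYP-D3(BJ)/def2-SVP in the gas phase. The same path ends with a -41.4 kcal/mol reaction energy in electronic energy between the minima at the two ends of the path at ωB97M-V/def2-TZVP//B3LYP-D3(BJ)/def2-SVP in the gas phase.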